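`[CH2:6]=[O+:4][O-:7].COC(=O)[C:1](F)=[CH2:9]`

What does exchanging the fluoro group on C1 for a methylthio group do to the cycloaddition of `C=[O+][O-]` with the alkene, and to its transition state?

In `[CH2:9]=[C:1](F)C(=O)OC` the alkene carbon C1 carries fluorine and the methyl ester group, while C9 is a bare methylene end; `[CH2:9]=[C:1](SC)C(=O)OC` has the methylthio group on C1 in place of fluorine. The fluoro reaction as drawn is `[CH2:6]=[O+:4][O-:7].COC(=O)[C:1](F)=[CH2:9]>>COC(=O)[C@@:1]1(F)[CH2:6][O:4][O:7][CH2:9]1`. Two bonds form, C6-C1 and O7-C9. C1-C9 drops to a single bond, and so does C6-O4. The changed group thus stands on C1, an atom that gains a bond.

The forecaster reasoned that fluorine would leave the alkene nearly as electron-poor as a plain acrylate. It reasoned that compact fluorine would also let C6 approach C1 at small cost. The forecaster expected the methylthio group to act as a stronger pi donor, which would raise the empty orbital of the alkene and weaken the main bonding interaction with the dipole. Its larger size should also work against the approach of C6 to C1. The forecaster concluded that the fluoro member would have the lower barrier, and that the methylthio member would lie above it.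

Barriers are counted from the separated molecules; unless something else is named they are given in electronic energy, in the gas phase, at ωB97M-V/def2-TZVP//B3LYP-D3(BJ)/def2-SVP. The blind forecast that the fluoro member would have the lower barrier does not hold: the barrier in electronic energy above the separated molecules at ωB97M-V/def2-TZVP//B3LYP-D3(BJ)/def2-SVP in the gas phase for the fluoro member, -3.1 kcal/mol, is higher than that for the methylthio member, -4.2 kcal/mol. On the margin between the members, the blind forecast of 2.0 kcal/mol for the gap by which the fluoro member would lie below the other, both barriers taken in electronic energy above the separated molecules at ωB97M-V/def2-TZVP//B3LYP-D3(BJ)/def2-SVP in the gas phase, came out 3.1 kcal/mol too large. With the methylthio group on C1, the barrier in electronic energy above the separated molecules at ωB97M-V/def2-TZVP//B3LYP-D3(BJ)/def2-SVP in the gas phase of the methylthio member lies 1.1 kcal/mol below that of the fluoro member.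

Now the two transition states. Charges are IAO charges and bond orders are Wiberg bond orders in the IAO basis, at B3LYP-D3(BJ)/def2-SVP. The transition state is early in both members. The bonds to ask about are C6-C1, at the changed carbon, and then O7-C9. The two members are about the same in the share of its change in bond order that C6-C1 has made, the share of its change in bond order that O7-C9 has made, the charge on C6 and the charge on O7, all at the transition state. Within the fluoro member, O7-C9 and C6-C1 are about equally far along at the transition state of the fluoro member.

The next question is what sits on the two alkene carbons. At the carbon bearing the changed group, the charge on C1 at the transition state of the fluoro member, 0.19 e, is more positive than that at the transition state of the methylthio member, -0.19 e. At its partner in the double bond, the charge on C9 at the transition state of the methylthio member, -0.19 e, is more positive than that at the transition state of the fluoro member, -0.22 e.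

Each step ends in a five-membered ring, `COC(=O)C1(F)COOC1` and `COC(=O)C1(SC)COOC1`. The reaction energy in electronic energy between the separate, relaxed molecules of the two sides at ωB97M-V/def2-TZVP//B3LYP-D3(BJ)/def2-SVP in the gas phase for the fluoro member, -68.5 kcal/mol, is lower than that for the methylthio member, -67.3 kcal/mol. The barrier in electronic energy above the separated molecules at B3LYP-D3(BJ)/def2-SVP in the gas phase for the fluoro member, -6.3 kcal/mol, is higher than that for the methylthio member, -7.9 kcal/mol.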